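I start with what the forecaster could see. It had the structures, the bonds that change, the level, the medium and the question. It had no number of the calculation: no energy, no length, no charge. I look at the same drawing: `CCC(=O)/[CH:6]=[CH:2]\[O:9][CH2:7][C:3]#[CH:4]>>CCC(=O)[C@@H:6]([CH:4]=[C:3]=[CH2:7])[CH:2]=[O:9]`.

I walk along the chain. A ketone with an ethyl group sits on C6. C6 is double-bonded to C2. C2 carries O9. O9 is joined to C7, a methylene group. C7 is joined to C3, and C3 is triple-bonded to C4, the terminal carbon of the alkyne. On the right side, C6 carries the ketone, an aldehyde group made of C2 and O9, and C4. The allene runs from C4 through C3 to C7. C6-C4 forms. O9-C7 breaks. C2-O9 rises to a double bond. C6-C2 drops to a single bond. C7-C3 rises to a double bond. C3-C4 drops to a double bond. The reacting atoms form a ring of six: C6, C2, O9, C7, C3 and C4.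

The step drawn here, read from left to right, is a propargyl Claisen-type [3,3]-sigmatropic rearrangement to an allene.

Next I follow the forecaster. The forecaster reasoned that the ketone on C6 should draw electron density out of the vinyl ether. It reasoned that this pull should lower the barrier against a plain propargyl vinyl ether. The forecaster argued that turning an alkyne into an allene should cost some energy at the transition state, and it judged that this cost would keep the barrier from being low. The forecaster guessed one figure for that barrier. It guessed one length for C6-C4 and one for O9-C7. The forecaster pictured these two bonds at a comparable stage, and it expected a transition state lying centrally between reactant and product.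

Now I turn to the calculation. I begin with the course of the path. The path runs in one stage. Its saddle point carries a single imaginary frequency of 497i cm-1. Two motions share that mode. C6-C4 makes up 41% of the stretching of the two forming and breaking bonds in the imaginary mode. O9-C7 makes up 59% of the stretching of the two forming and breaking bonds in the imaginary mode.

Next, the lengths. I take the new bond. The path gives C6-C4 measuring 1.52 Å at the product end of the path and C6-C4 measuring 2.25 Å at the transition state. The forecast of 2.25 Å for C6-C4 came out exactly right, which counts as a hit. Now the bond that breaks. On this side I note O9-C7 measuring 1.42 Å at the reactant end of the path and O9-C7 measuring 1.83 Å at the transition state. The forecast of 1.95 Å for O9-C7 came out 0.12 Å too long, which counts as a hit.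

The energies come next. The level is ωB97M-V/def2-TZVP//B3LYP-D3(BJ)/def2-SVP in the gas phase and the energies are given in free energy (low modes after Grimme, 1 M), unless something else is named; a barrier is counted from the reactant at its lowest located minimum. For the whole step I write down a reaction energy of -21.2 kcal/mol in free energy (low modes after Grimme, 1 M) between the separate, relaxed molecules of the two sides at ωB97M-V/def2-TZVP//B3LYP-D3(BJ)/def2-SVP in the gas phase. How high is the pass? The calculation arrives at a barrier in free energy (low modes after Grimme, 1 M) above the reactant at its lowest located minimum at ωB97M-V/def2-TZVP//B3LYP-D3(BJ)/def2-SVP in the gas phase that comes to 30.6 kcal/mol. The blind forecast of 28.5 kcal/mol for the barrier in free energy (low modes after Grimme, 1 M) above the reactant at its lowest located minimum at ωB97M-V/def2-TZVP//B3LYP-D3(BJ)/def2-SVP in the gas phase came out 2.1 kcal/mol too low.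

I need one convention for what remains. By bond order is meant the Wiberg bond order in the IAO basis, by charge the IAO charge, at B3LYP-D3(BJ)/def2-SVP. How far has each bond come at the saddle point? In the ring I count C6-C4 with a bond order of 0.29 at the transition state and O9-C7 with a bond order of 0.49. Around the old double bond I find C2-O9 with a bond order of 1.38 and C6-C2 with a bond order of 1.46. Around the old triple bond I find C7-C3 with a bond order of 1.37 and C3-C4 with a bond order of 2.46.

Charges now, atom by atom. I set side by side a charge of -0.31 e on O9 at the reactant end of the path and a charge of -0.39 e on O9 at the transition state. Its old partner shows a charge of -0.05 e on C7 at the reactant end of the path and a charge of -0.12 e on C7 at the transition state. At the other end of the ring stand a charge of -0.25 e on C6 at the reactant end of the path and a charge of -0.21 e on C6 at the transition state. Its new partner shows a charge of -0.19 e on C4 at the reactant end of the path and a charge of -0.15 e on C4 at the transition state.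

Now the progress of the two main bonds. C6-C4 has made 29% of its change in bond order. O9-C7 has made 47% of its change in bond order. Both figures feed one mean: the two forming and breaking bonds have made 38% of their change in bond order on average. The step has a synchronicity of 0.77 at the transition state. The blind forecast that the transition state would be central does not hold: the saddle point is early.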